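Student: How do I work through this step from the drawing alone?

Tutor: How far apart are the two joining carbons at the saddle point? Begin with the drawing: `C1(c2c[c:5]c(nc2)N(C(=O)c2cc(ccc2)Cl)C[CH:3]=[CH2:8])(C(Nc2ccc(cc2)F)=O)CCC1>>C1(C(Nc2ccc(F)cc2)=O)(CCC1)c1cnc2N(C(c3cc(Cl)ccc3)=O)C[CH:3][CH2:8][c:5]2c1`. In the reactant, C5 is the ring carbon with the unpaired electron, and it is bonded to the ring carbon that bears the amide nitrogen. That same nitrogen carries the allyl group, a methylene joined to C3, with C3 double-bonded to the terminal carbon C8. C3 has one hydrogen and C8 has two. In the product, C8-C5 is a new bond and C8-C3 falls to a single bond. The unpaired electron is on C3 there. As drawn, the step is a closure of a six-membered ring by an aryl radical onto an allyl group. Now put the open questions in plain words. How long is the forming bond at the transition state, and how long is the double bond there? How high does the barrier lie, and where does the step finish?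

Take the geometries side by side. The drawn double bond has C8-C3 of length 1.32 Å at the path's reactant end. The transition state shows a C8-C5 distance of 2.30 Å at the saddle point, with C8-C3 at 1.35 Å at the transition state. The new ring carries C8-C5 at 1.50 Å at the product end, with a C8-C3 separation of 1.49 Å at the path's product end.

For the energies, counting starts at the minimum at the start of the path, with gas-phase free energy (298 K and 1 atm, low modes treated after Grimme). Both geometries and energies were produced by OrbMol v2, which is a neural network potential. The ring closure has a 5.6 kcal/mol barrier. Closing the ring comes with a -39.3 kcal/mol reaction energy, between the two end minima. A single starting conformer lies behind the barrier. The potential approximates ωB97M-V in def2-TZVPD.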